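`COc1ccc([C:6]#[N+:2][CH2-:7])cc1.C[C:9]#[CH:4]`

Two bonds have to be made: C6-C9 forms and C7-C4 forms. They join `[CH2-:7][N+:2]#[C:6]c1ccc(OC)cc1` and `[CH:4]#[C:9]C` into `COc1ccc([C:6]2=[N:2][CH2:7][CH:4]=[C:9]2C)cc1`. As drawn, the product holds a ring of five atoms. C9 carries the methyl group and C6 carries the methoxyphenyl group. As drawn, C9-C4 and C6-N2 each drop to a double bond.

How high is the saddle point of this step? Before any figure can answer, a sceptic has to ask which kind of energy is meant and from where the climb is counted. The convention comes first: unless something else is named, an energy here is an electronic energy at ωB97M-V/def2-TZVP on geometries from B3LYP-D3(BJ)/def2-SVP in the gas phase, and a barrier is counted from the separated molecules. On that footing the calculation finds a 10.0 kcal/mol barrier in electronic energy above the separated molecules at ωB97M-V/def2-TZVP//B3LYP-D3(BJ)/def2-SVP in the gas phase.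

What does the vibrational ground state do to this figure? With it included, the same saddle point stands as an 11.1 kcal/mol barrier in electronic energy with zero-point energy above the separated molecules at ωB97M-V/def2-TZVP//B3LYP-D3(BJ)/def2-SVP in the gas phase.

Next in line is the enthalpy. The enthalpy of activation is the difference in heat content between the saddle point and the starting point, thermal terms included. For this step the computed value is a 10.6 kcal/mol barrier in enthalpy above the separated molecules at ωB97M-V/def2-TZVP//B3LYP-D3(BJ)/def2-SVP in the gas phase.

What happens on the way to free energy? The harmonic treatment yields a 21.8 kcal/mol barrier in free energy (harmonic, 1 atm) above the separated molecules at ωB97M-V/def2-TZVP//B3LYP-D3(BJ)/def2-SVP in the gas phase. How are the softest vibrations handled? Treated the other way, they lead to a 22.6 kcal/mol barrier in free energy (low modes after Grimme, 1 atm) above the separated molecules at ωB97M-V/def2-TZVP//B3LYP-D3(BJ)/def2-SVP in the gas phase. Which standard state is meant? With the harmonic treatment kept and the standard state changed, the step shows a 19.9 kcal/mol barrier in free energy (harmonic, 1 M) above the separated molecules at ωB97M-V/def2-TZVP//B3LYP-D3(BJ)/def2-SVP in the gas phase. With both choices changed, the result is a 20.7 kcal/mol barrier in free energy (low modes after Grimme, 1 M) above the separated molecules at ωB97M-V/def2-TZVP//B3LYP-D3(BJ)/def2-SVP in the gas phase.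

One question is still open: from where is the climb counted? The two molecules can meet in a complex ahead of the saddle point, and that complex is a second starting point. Counted from there, the optimised structures give a 14.3 kcal/mol barrier in electronic energy above the complex of the two partners at ωB97M-V/def2-TZVP//B3LYP-D3(BJ)/def2-SVP in the gas phase. In free energy the same starting point gives a 16.7 kcal/mol barrier in free energy (harmonic, 1 M) above the complex of the two partners at ωB97M-V/def2-TZVP//B3LYP-D3(BJ)/def2-SVP in the gas phase.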